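In `C/[CH:9]=[CH:7]/[CH-:8][N+:1]#[C:3]c1cc(F)cc(F)c1>>C[C@H:9]1[CH:7]=[CH:8][N:1]=[C:3]1c1cc(F)cc(F)c1`, C9 carries a methyl group and one hydrogen, and C3 carries a benzene ring with two fluorines, both meta to C3. As drawn, from left to right, this step is a 1,5-electrocyclisation of a C-vinyl nitrile ylide. In the reactant, C9 is doubly bonded to C7, and C7 is singly bonded to C8, a carbon with one hydrogen and a formal negative charge. C8 is attached to N1, which has a formal positive charge and a triple bond to C3. These five atoms form an open chain with C9 at one end and C3 at the other. The new bond C3-C9 forms between those two ends and closes a five-membered ring of C9, C7, C8, N1 and C3. C7-C9 drops to a single bond, and C8-C7 rises to a double bond. The carbon-nitrogen triple bond at C3 is drawn as a double bond in the product, which has no formal charges. C9 is now a stereocentre, bearing the methyl group, its hydrogen, C7 and C3. Both barriers start from the reactant at its lowest located minimum; B3LYP-D3(BJ)/def2-SVP, gas phase, is the level of geometries, harmonic frequencies and energies alike; in this class one molecule passes through the saddle point. The energy that vibrations keep at absolute zero, the zero-point energy, differs between starting point and saddle point: that difference is added to the electronic barrier. A barrier of 11.8 kcal/mol with zero-point energy stands beside this step's electronic barrier of 12.0 kcal/mol: the correction is -0.2 kcal/mol. The median of the corrections over 145 counted steps of this class is -0.4 kcal/mol; between -0.6 kcal/mol and -0.2 kcal/mol lie four of five; the step told here lies at the upper end of that range. The electronic barrier of a further step, lowered by 0.4 kcal/mol, estimates the barrier with zero-point energy; the margin, 0.2 kcal/mol, was enough for at least four in five counted steps. Checked on this step itself: 11.6 kcal/mol from the rule, 11.8 kcal/mol from the calculation, a distance of 0.2 kcal/mol, inside the margin.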